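The bonds that have to break in `C[C@H]1[C@H](C=O)[C@@H:5]2[C:1](=O)[O:4][C@H:7]1[CH:3]=[CH:9]2>>O=[C:1]=[O:4].C[C@H]1[C@H](C=O)[CH:5]=[CH:9][CH:3]=[CH:7]1` are C5-C1 and C7-O4, and nothing new has to be joined up. The starting material is a lactone built on a ring of six carbons. On one side of that ring, C5 and C7 are linked through C9 and C3, which share a double bond. On the other side they are linked through two saturated carbons: the one on C5 bears a formyl group, the one on C7 a methyl group. A third link between C5 and C7 runs through C1 and O4: C5 bears the carbonyl carbon C1 and one hydrogen, C7 bears O4 and one hydrogen, and O4 is bonded to C1. With those two cuts C1 leaves with O4 and its carbonyl oxygen as carbon dioxide, in which O4-C1 rises to a double bond. The carbon ring stays behind as a diene: C5-C9 rises to a double bond, C3-C7 rises to a double bond, and C9-C3 drops to a single bond. C5 and C7 now bear just their one hydrogen and their ring neighbours.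

Of this reaction's class 42 reactions are computed by us and summarised on a card (the numbers of one class's reactions, counted together); each is, as drawn, a retro-Diels-Alder loss of carbon dioxide from the bicyclic adduct of a 2-pyrone and an alkene; they all start from the adduct of a 2-pyrone and an (E)-1,2-disubstituted alkene. A barrier counts from the minimum at the reactant end of the path; all energies are electronic, at ωB97M-V/def2-TZVP//B3LYP-D3(BJ)/def2-SVP in the gas phase. Eight of ten barriers of the card lie between 35.5 kcal/mol and 39.2 kcal/mol; the median is 38.3 kcal/mol. Tried on its own members, each left out in turn, the median of the others misses the calculated barrier by 1.2 kcal/mol on the mean; 76% of these estimates lie within two kcal/mol. For this reaction, left out of the count, the card says 38.3 kcal/mol. Computed, this reaction's barrier comes to 38.1 kcal/mol. This barrier lies inside the span in which eight of ten of the card's barriers lie. The estimate came out 0.2 kcal/mol too high, a miss smaller than the card's mean error of 1.2 kcal/mol. At the saddle point, for C5-C1 the card's middle eight tenths run from 1.77 Å to 1.89 Å, the card's estimate is 1.79 Å, the calculated length 1.79 Å; for C7-O4 the card's middle eight tenths run from 2.08 Å to 2.22 Å, the card's estimate is 2.18 Å, the calculated length 2.20 Å.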